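At the reactant end of the path, before any bond has started to change, two separate molecules are present, and the reaction as drawn joins them: `[F:1][C:2][F:8].CC(C)(c1ccc(C#N)cc1)[C:3]#[CH:5]>>CC(C)(c1ccc(C#N)cc1)[C:3]1=[CH:5][C@@:2]1([F:1])[F:8]`. As drawn, from left to right, this step is an addition of a singlet carbene to an alkyne (a cyclopropene forms).

One molecule is the carbene, in which the carbon atom C2 has two bonds, to F1 and F8, and no further neighbour. The other molecule is the alkyne, with a carbon-carbon triple bond between C3 and C5. C5 is the terminal carbon of the alkyne and carries one hydrogen atom. C3 is the internal carbon and carries a quaternary carbon, which has no hydrogen atom of its own. That quaternary carbon bears two methyl groups and a benzene ring, and the ring carries a cyano group para to the point of attachment. The benzene ring is bonded to neither alkyne carbon: the quaternary carbon lies between the ring and C3. The groups at the reacting atoms are therefore of three kinds: a hydrogen atom at C5, a carbon substituent at C3, and two fluorine atoms at C2.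

Two bonds form in this step, C2-C5 and C2-C3, and both start from the same atom, C2. No bond breaks as drawn. The bond between C3 and C5 is drawn as a triple bond in the alkyne and as a double bond in the product. F1 and F8 remain attached to C2 in the drawn product, where C2 has four bonds, to F1, F8, C3 and C5.

The product contains a three-membered ring, a cyclopropene. Its ring atoms are C2, C3 and C5, with C2 bearing both fluorine atoms and with C3 and C5 as the doubly bonded pair. C5 still carries its hydrogen atom. C3 still carries the quaternary carbon, with its two methyl groups and its cyano-substituted benzene ring. Every atom of the two starting molecules reappears in the one molecule of the product.

Counted from the complex of the two partners, the energies are electronic, at B3LYP-D3(BJ)/def2-SVP in the gas phase; how far a bond has come is measured by the share made of its change in Wiberg bond order from end to end of the path. The barrier comes to 8.9 kcal/mol, the reaction energy to -53.4 kcal/mol. The saddle point in numbers: C2-C5 2.53 Å (bond order 0.35) and C2-C3 1.95 Å (bond order 0.41). The 83 steps of its class, computed alike, have a median of 25% for how far the two forming bonds have come at the saddle point, and eight of ten lie between 19% and 36%; here it is 37% on the mean: this step lies at the upper edge of that span, within a point of its end. These steps split at their median reaction energy, -66.5 kcal/mol: the more downhill half has its saddle points at a median of 25%, the other half at 28%: in this class the bonds have come less far at the saddle points of the more downhill steps; this step is of the less downhill half. Over 116 classes computed alike the classes' saddle points lie at a median of 27% in the most downhill third of the classes, by their median reaction energies (-107.7 kcal/mol to -31.9 kcal/mol), of 40% in the middle third and of 51% in the third at the uphill end (-6.0 kcal/mol to +37.8 kcal/mol); this step's class, at -66.5 kcal/mol, stands in the first third; for related steps textbooks know this direction, the more downhill the earlier the saddle point, as the Hammond postulate. In this step's class the bonds have come within 11 points of the class's median in eight of ten or more of the steps: so much to allow for on a next step of the class; less far the more downhill that next step is. On the same geometries the more reliable ωB97M-V/def2-TZVP gives this step a barrier of 14.7 kcal/mol and a reaction energy of -47.2 kcal/mol. At ωB97M-V/def2-TZVP the median reaction energy for this step's class would be about -62 kcal/mol in place of -66.5 kcal/mol.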